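Student: In `C=C(C)[N+:1](C)([C-:7](C)C)[CH3:4]>>C=C(C)[N:1](C)[C:7](C)(C)[CH3:4]`, what happens at C7-C4 and C4-N1, and how far does the barrier of this step move between two kinds of calculation?

Tutor: The bonds that change in this step: a carbon-carbon bond forms and a carbon-nitrogen bond breaks; the members of its class, steps that start from one molecule, drawn from a public data set and recomputed here, share this pattern. The sorting looks at the changing bonds and at which of them share an atom, at nothing beyond in the molecule; the members hold up to 10 non-hydrogen atoms.

C7-C4 is the bond to be made, and C4-N1 is the bond to be broken. These two bonds share C4, the carbon of a methyl group. C4 carries three hydrogens and, among the heavier atoms, is bonded to N1 alone. The reactant is one neutral molecule with two formal charges on neighbouring atoms: plus on N1 and minus on C7. N1 bears four groups: the methyl group of C4, a second methyl group, C7, and an alkenyl group whose attached carbon carries a methyl group and a double bond to a terminal methylene. Besides N1, C7 bears two methyl groups and has no hydrogen. In the product, the new C7-C4 bond gives C7 three methyl groups, which makes it the central carbon of a tert-butyl group on N1. N1 now bears three groups and is the neutral nitrogen of an amine, and both formal charges are gone.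

On geometries from B3LYP-D3(BJ)/def2-SVP throughout: electronic energies in the gas phase, with barriers from the minimum at the reactant end of the path. 39.3 kcal/mol at B3LYP/def2-SVP, 40.4 kcal/mol at B3LYP-D3(BJ)/def2-SVP: this step's barrier moves by +1.1 kcal/mol between the two. Among the 155 steps of its class computed alike the median move is +0.3 kcal/mol; between -0.3 kcal/mol and +0.8 kcal/mol lie eight of ten: this step lies over the upper end of that span. The class's median move is small, +0.3 kcal/mol, so it is the allowance that counts; for a next step computed alike expect the barrier at B3LYP-D3(BJ)/def2-SVP within 0.6 kcal/mol of its barrier at B3LYP/def2-SVP plus the class's median: it held in eight of ten or more of these steps. For this step the sum of 39.3 kcal/mol and the median is 39.6 kcal/mol; the barrier at B3LYP-D3(BJ)/def2-SVP is 40.4 kcal/mol, 0.8 kcal/mol away, outside the allowance; without the median the distance is 1.1 kcal/mol. This step is one of the 155 steps counted.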